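In `[H]/N=[C:9](\C)[N+:8](=[CH2:1])[CH2-:4]>>[H]/N=[C:9](\C)[CH2:4][N:8]=[CH2:1]`, C9 carries a methyl group and an imine nitrogen with one hydrogen on it, its third neighbour is N8, and C1 and C4 are methylene carbons on N8. In this step, as in every member of its class, a carbon-carbon bond forms and a carbon-nitrogen bond breaks; the members are steps that start from one molecule, all from a public data set and recomputed here. For the class it counts which bonds change and which of them share an atom, nothing else in the molecule; no member has more than 10 non-hydrogen atoms. The reactant `[H]/N=[C:9](\C)[N+:8](=[CH2:1])[CH2-:4]` has six non-hydrogen atoms and no ring. It bears two formal charges, positive on N8 and negative on C4, and N8 is bonded to three carbons: C1 by a double bond, C4 and C9 by single bonds. As drawn, C4 is a negatively charged methylene carbon right beside the positive nitrogen, and C9 is the carbon of the imine unit. The step is a rearrangement inside this one molecule, and its reacting atoms are N8 and its three carbon neighbours. C4 and C9 start as two neighbours of N8 with no bond between them. C4-C9 forms, and C9-N8 breaks. At the saddle point C4, C9 and N8 form a ring of three atoms, and C1 lies outside it. The new bond in the product `[H]/N=[C:9](\C)[CH2:4][N:8]=[CH2:1]` ties C4 to C9: C4 now bears C9, N8 and two hydrogens, C9 bears C4 in the place of N8, and N8 bears C1 and C4 and no charge. B3LYP-D3(BJ)/def2-SVP for energies, geometries and harmonic frequencies alike, an ideal gas at 298.15 K and 1 atm; in this class one molecule passes through the saddle point, and barriers count from the minimum at the reactant end of the path. Zero-point energy, thermal enthalpy and entropy all change on the way up; the first two changes, and minus the temperature times the third, make the electronic barrier a free energy of activation. A correction of -0.2 kcal/mol leads from this step's barrier of 30.6 kcal/mol in electronic energy to 30.4 kcal/mol in free energy. 135 steps of the class are counted: their median correction is -1.6 kcal/mol, and four of five run from -3.1 kcal/mol to -0.2 kcal/mol; this step's correction lies at the upper end of that range. Taking 1.6 kcal/mol off the electronic barrier of each of these steps gave the one in free energy to within 1.5 kcal/mol in at least four cases in five: the margin to keep. On this step the rule predicts 29.0 kcal/mol, the calculation finds 30.4 kcal/mol, 1.4 kcal/mol away, inside the margin.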